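How much does the barrier of this step depend on the level of theory?

Let's take it slowly and start with the structures, because every number belongs to them. The step as drawn is `C[C:5]1=[N+:3]([O-:7])CCC1.C[C:8](CO)=[CH2:4]>>C[C@@:5]12CCC[N:3]1[O:7][CH2:4][C@:8]2(C)CO`. On the left, C5 carries a methyl group and is double-bonded to N3, and both atoms sit in a five-membered ring closed by three methylene groups. N3 holds the positive charge and bears O7, which holds the negative charge. In the alkene, C8 carries a methyl group and a hydroxymethyl group, while C4 is a bare methylene end. So both ends of the new C5-C8 bond carry a methyl group, and O7 meets the unsubstituted C4.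

As drawn, from left to right, this step is a 1,3-dipolar cycloaddition of a nitrone to an alkene.

Two bonds form, C5-C8 and O7-C4. C5-N3 drops to a single bond, and so does C8-C4. The product has a new five-membered ring of C5, N3, O7, C4 and C8, which shares the C5-N3 bond with the old ring. At the saddle point the reacting atoms form a ring of five atoms, and the shape is exo.

The saddle point and the minima on both sides were optimised at B3LYP-D3(BJ)/def2-SVP. Every other level is a single point on those structures. Two questions are open now. How high is the barrier at each level? And how far does each value lie from the value at the level of the geometry?

For what comes next, the level is B3LYP-D3(BJ)/def2-SVP in the gas phase, the energies are given in electronic energy and a barrier is counted from the separated molecules, unless something else is named. Our starting value is a barrier of 15.0 kcal/mol at B3LYP-D3(BJ)/def2-SVP in the gas phase, in electronic energy, above the separated molecules. The first single point brings a barrier of 26.7 kcal/mol at B3LYP/6-31G(d)//B3LYP-D3(BJ)/def2-SVP in the gas phase, in electronic energy, above the separated molecules. The second brings a barrier of 20.8 kcal/mol at B3LYP-D3(BJ)/def2-TZVP//B3LYP-D3(BJ)/def2-SVP in the gas phase, in electronic energy, above the separated molecules. The third brings a barrier of 14.4 kcal/mol at PBE0-D3(BJ)/def2-SVP//B3LYP-D3(BJ)/def2-SVP in the gas phase, in electronic energy, above the separated molecules.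

Now look at the two ends of the path, taking the levels in the same sequence. The calculation assigns the step a -19.8 kcal/mol reaction energy at B3LYP-D3(BJ)/def2-SVP in the gas phase, in electronic energy, between the separate, relaxed molecules of the two sides. The first single point assigns a -9.6 kcal/mol reaction energy at B3LYP/6-31G(d)//B3LYP-D3(BJ)/def2-SVP in the gas phase, in electronic energy, between the separate, relaxed molecules of the two sides. The second assigns a -11.7 kcal/mol reaction energy at B3LYP-D3(BJ)/def2-TZVP//B3LYP-D3(BJ)/def2-SVP in the gas phase, in electronic energy, between the separate, relaxed molecules of the two sides. The third assigns a -25.8 kcal/mol reaction energy at PBE0-D3(BJ)/def2-SVP//B3LYP-D3(BJ)/def2-SVP in the gas phase, in electronic energy, between the separate, relaxed molecules of the two sides.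

That leaves the second question, so return to the barrier and hold each value against the starting one. For the first single point, going from B3LYP-D3(BJ)/def2-SVP to B3LYP/6-31G(d)//B3LYP-D3(BJ)/def2-SVP, in electronic energy in the gas phase, raises the barrier, counted from the separated molecules, by 11.7 kcal/mol. For the second, going from B3LYP-D3(BJ)/def2-SVP to B3LYP-D3(BJ)/def2-TZVP//B3LYP-D3(BJ)/def2-SVP, in electronic energy in the gas phase, raises the barrier, counted from the separated molecules, by 5.8 kcal/mol. For the third, going from B3LYP-D3(BJ)/def2-SVP to PBE0-D3(BJ)/def2-SVP//B3LYP-D3(BJ)/def2-SVP, in electronic energy in the gas phase, moves the barrier, counted from the separated molecules, by 0.6 kcal/mol: the two values count as about the same. Outside that comparison, ωB97M-V/def2-TZVP, which benchmarks usually find more accurate, gives this step a barrier of 19.8 kcal/mol and a reaction energy of -24.7 kcal/mol on the same geometries.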